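Which bonds have to be made and broken in `CC(=O)OC[C:5]1(COC(C)=O)[N:3]=[N:8][CH2:9][S:7]1>>CC(=O)OC[C-:5](COC(C)=O)[S+:7]=[CH2:9].[N:3]#[N:8]`, and how is the barrier of this step corrected?

As drawn, from left to right, this step is a loss of dinitrogen from a 2,5-dihydro-1,3,4-thiadiazole to a reactive thiocarbonyl ylide, which goes on to a thiirane in the Barton-Kellogg olefination.

Two bonds have to break, C9-N8 and N3-C5, and no new bond joins atoms that were apart. Start with the reactant, a five-membered ring that runs C5, N3, N8, C9, S7 and back to C5. N3 and N8 are joined by a double bond, and each has one further ring neighbour: C5 on N3, C9 on N8. C5 is a quaternary carbon that holds N3, S7 and two identical arms, each a methylene group ending in an acetate ester. C9 is a methylene group between N8 and S7, and S7 is an uncharged ring sulfur with C5 and C9 as its neighbours. Cutting C9-N8 and N3-C5 releases N3 and N8 as dinitrogen, in which the two nitrogen atoms share a triple bond. The five-membered ring is gone, and an open chain of C5, S7 and C9 remains. C9-S7 rises to a double bond, S7 now bears a formal positive charge, and C5 bears a formal negative charge.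

Harmonic frequencies, geometries and energies all come from B3LYP-D3(BJ)/def2-SVP, gas phase; both barriers are heights above the reactant at its lowest located minimum; throughout this class one molecule passes through the saddle point. The energy that vibrations keep at absolute zero, the zero-point energy, differs between starting point and saddle point: that difference is added to the electronic barrier. The electronic barrier of this step, 25.5 kcal/mol, becomes 23.0 kcal/mol with zero-point energy: the correction amounts to -2.5 kcal/mol. The corrections of 36 counted steps of the class have a median of -2.5 kcal/mol; four fifths lie from -2.8 kcal/mol to -2.3 kcal/mol; the step told here lies inside that range. Taking 2.5 kcal/mol off the electronic barrier of each of these steps gave the one with zero-point energy to within 0.3 kcal/mol in at least four cases in five: the margin to keep. Here: 23.0 kcal/mol with the median correction, 23.0 kcal/mol by the calculation: 0.0 kcal/mol apart, inside the margin.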